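`C=CC[N+:8](=[CH2:1])[O-:2].CN(C)/[CH:6]=[CH:5]/C#N`

I have to make C1-C5 and O2-C6 in `C=CC[N+:8](=[CH2:1])[O-:2].CN(C)/[CH:6]=[CH:5]/C#N>>C=CC[N:8]1[CH2:1][C@@H:5](C#N)[C@H:6](N(C)C)[O:2]1`. As drawn, from left to right, this step is a 1,3-dipolar cycloaddition of a nitrone to an alkene. C1-N8 drops to a single bond. C5-C6 drops to a single bond. No bond breaks as drawn.

Let me read the two molecules. In `C=CC[N+:8](=[CH2:1])[O-:2]`, N8 carries the positive charge and O2 the negative one. C1 is a methylene end, double-bonded to N8. N8 also carries an allyl chain, and the alkene of that chain stays as it is in the product. In `CN(C)/[CH:6]=[CH:5]/C#N`, C6 bears the dimethylamino group and C5 bears the cyano group. So C1 goes to the carbon with the cyano group, and O2 goes to the carbon with the dimethylamino group.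

The product `C=CC[N:8]1[CH2:1][C@@H:5](C#N)[C@H:6](N(C)C)[O:2]1` holds a five-membered ring. I walk round it: O2, N8, C1, C5, C6, and back to O2. Three atoms of the nitrone enter that ring: C1, N8 and O2. Two atoms of the alkene enter it: C5 and C6. The cyano group and the dimethylamino group end up on neighbouring ring carbons, C5 and C6. The allyl chain stays on N8.

Now I follow the path. The path runs in one stage. The transition state is exo, with the cyano group as the reference. Unless something else is named, barriers are counted from the complex of the two partners and given in electronic energy, in the gas phase, at B3LYP-D3(BJ)/def2-SVP. Bond orders are Wiberg bond orders in the IAO basis.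

I look at the gaps C1-C5 and O2-C6. 1% into the stretch of the path in which the bonds change, the electronic energy at B3LYP-D3(BJ)/def2-SVP in the gas phase stands at 11.4 kcal/mol above the complex of the two partners; C1-C5 is 2.72 Å long (bond order 0.05), O2-C6 is 2.55 Å long (0.06).

Where does the transition state lie? The transition state comes at 49% of the stretch of the path in which the bonds change. How much of the two new bonds exists at that point? The two forming bonds have made 42% of their change in bond order at the transition state, on average: by that measure (under 40% early, over 60% late) it is central; where it lies on the way, in per cent of the stretch, is another measure. How high is it? The calculation gives a barrier of 23.1 kcal/mol at B3LYP-D3(BJ)/def2-SVP in the gas phase, in electronic energy, above the complex of the two partners. Beside it stands a barrier of 23.7 kcal/mol at ωB97M-V/def2-TZVP//B3LYP-D3(BJ)/def2-SVP in the gas phase, in electronic energy, above the complex of the two partners.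

Then I return to C1-C5 and O2-C6. 75% into the stretch of the path in which the bonds change, the electronic energy at B3LYP-D3(BJ)/def2-SVP in the gas phase stands at 13.5 kcal/mol above the complex of the two partners; C1-C5 is 1.72 Å long (bond order 0.82), O2-C6 is 1.89 Å long (0.57). The path goes on beyond the point at 75% of that stretch: the energy there is still 18.6 kcal/mol above the minimum at the product end of the path. The step has a reaction energy of -5.1 kcal/mol at B3LYP-D3(BJ)/def2-SVP in the gas phase, in electronic energy, between the minima at the two ends of the path. With the geometries unchanged, a better level, ωB97M-V/def2-TZVP, gives this step a reaction energy of -15.6 kcal/mol.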